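The bonds to be made and broken are read off the labelled reaction `C[C@:6](c1ccccc1)([CH2:2][CH:7]=[CH2:1])[CH:9]=[CH2:3]>>C/[C:6](c1ccccc1)=[CH:9]\[CH2:3][CH2:1][CH:7]=[CH2:2]`: C1-C3 forms and C2-C6 breaks. As drawn, from left to right, this step is a Cope rearrangement.

The reactant is an open-chain hydrocarbon built around C6, a quaternary carbon that bears four different groups: a methyl group, a phenyl ring, an allyl arm and a vinyl arm. C6 is a stereocentre as drawn. The allyl arm runs from C6 through the methylene carbon C2 to C7, which carries a double bond to the terminal methylene carbon C1. The vinyl arm is C9, bonded to C6 and double-bonded to the terminal methylene carbon C3. Read along the chain, C1, C7, C2, C6, C9 and C3 make up two carbon-carbon double bonds joined through three single bonds, and C2-C6 is the middle one of these three. No bond to the methyl group or the phenyl ring changes. C1-C7 drops to a single bond and C9-C3 drops to a single bond, while C7-C2 rises to a double bond and C6-C9 rises to a double bond.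

The product is an open-chain diene. In it, C6 is a stereocentre no longer: it bears the methyl group and the phenyl ring at its double bond to C9, with the methyl group on the same side of that bond as C3 and the phenyl ring on the opposite side. C2 is now a terminal methylene carbon. At the saddle point the reacting atoms form a ring of six atoms, in a boat shape.

Barriers from the reactant at its lowest located minimum, in electronic energy, in the gas phase, on geometries optimised at B3LYP-D3(BJ)/def2-SVP. From B3LYP-D3(BJ)/def2-SVP to B3LYP-D3(BJ)/def2-TZVP this step's barrier goes from 35.2 kcal/mol to 34.2 kcal/mol: by -1.0 kcal/mol. The 506 steps of its class computed alike show -0.3 kcal/mol in the median for that change, eight of ten between -1.0 kcal/mol and +0.7 kcal/mol: this step lies at the lower edge of that span. Between B3LYP-D3(BJ)/def2-SVP and B3LYP-D3(BJ)/def2-TZVP the class's median move is small, -0.3 kcal/mol: on a next step of this class computed alike it is the allowance that counts: 1.0 kcal/mol around the barrier at B3LYP-D3(BJ)/def2-SVP with the median added, as in eight of ten or more of these steps. Tried on this step: 34.9 kcal/mol expected, 34.2 kcal/mol found at B3LYP-D3(BJ)/def2-TZVP: off by 0.7 kcal/mol, inside the allowance. B3LYP-D3(BJ)/def2-TZVP puts this step's barrier too low: on the same geometries ωB97M-V/def2-TZVP gives 45.0 kcal/mol.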